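The organic partner is a ketone, drawn as a separate molecule beside the ruthenium complex, and you asked what the metal does to it. Here is the step: `COc1ccc([C:3](COc2ccccc2Br)=[O:6])c(OC)c1.[RuH2:5]<-1<-2(<-[C-]#[O+])<-[P](CC[NH:4]1CC[P]2(C)C)(C)C>>COc1ccc([C@H:3](COc2ccccc2Br)[O-:6])c(OC)c1.[RuH+:5]<-1<-2(<-[C-]#[O+])<-[P](CC[NH:4]1CC[P]2(C)C)(C)C`. The neural network potential OrbMol v2 provided the energies and coordinates. Begin with the ketone: C3 carries O6, a ring with two methoxy groups, and a methylene that ends in a bromophenoxy group. Where does it sit before the step? At the start the two drawn molecules lie together as a single complex. Now turn to the metal. The ligands of Ru5 at the start include carbon monoxide and an amine pincer with two dimethylphosphino arms, and Ru5 also carries H5 and a second hydrogen, while H4 sits on N4 of the pincer.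

Which atoms move? As the drawing has it, C3-H5 forms, and Ru5-H5 breaks. Read the end of the drawing as well: O6 bears a negative charge, Ru5 a positive one, H4 stays on N4, and C3 has become a stereocentre. The step is a hydride transfer from ruthenium to a carbonyl carbon, which gives an ion pair.

The drawing leaves several things open. How far has H5 travelled at the saddle point? How does O6 sit against H4 there? Does H5 let go of Ru5 after the step?

Take the three points in turn. No bond lengths are given for the start and the end, as too few were checked. Follow the moving hydrogen first. At the transition state C3-H5 measures 1.63 Å, and Ru5-H5 stands at 1.75 Å at the saddle point. The angle Ru5-H5-C3 measures 150° at the transition state. Then look at the oxygen end of the ketone. O6···H4 is 1.77 Å at the saddle, and at the saddle point N4-H4 is 1.03 Å. The angle N4-H4-O6 is 162° in the transition state. O6-C3 stands at 1.25 Å at the saddle point, and Ru5-N4 is 2.18 Å in the transition state. Now go on to the last point. The step ends at an ion pair, in which O6 is held by H4 on N4. At the end H5 still bridges to Ru5, though the drawing shows no bond.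

OrbMol v2 aims to copy ωB97M-V/def2-TZVPD; a small network trained at that level on similar steps corrected its electronic energies. That brings us to the energies of the three points. Barriers count from the starting form, as gas-phase electronic energy. The path crosses a saddle point 6.2 kcal/mol above the start. Only one starting conformer and arrangement of the partners was followed. The end lies 1.2 kcal/mol below the start, which leaves a return barrier of 7.4 kcal/mol. Zero-point energy is missing from the electronic energies, while a hydrogen moves in this step. This is a single step of the cycle, from a complex taken as already formed.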